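On seeing `c1(C(=O)Nc2c3ccc(Cl)cc3[nH]c2[C@@](OC)([NH2+:1]CCC)[O-:9])ccccc1.[nH:3]1[c:7](cccc1)=[O:2]>>c1(NC(c2ccccc2)=O)c2c(cc(Cl)cc2)[nH]c1[C@](OC)([OH:9])[NH:1]CCC.[n:3]1cccc[c:7]1[OH:2]`, the forecaster pictured the pyridone as a shuttle working on two sides at once. The drawing shows a proton relay via 2-pyridone that turns a zwitterionic tetrahedral adduct into the neutral form.

What can be read off the drawing? In the substrate, N1 bears H1 and a formal positive charge, while O9 bears a formal negative charge. N1 and O9 sit on one tetrahedral carbon, which also carries a methoxy group and an indole ring. The pyridone has H3 on N3 and O2 on C7. Two bonds form, O9-H3 and H1-O2. Two bonds break, N1-H1 and N3-H3.

How high should the barrier be? The forecaster reasoned that in the gas phase nothing should stabilise the separated charges of the substrate. It concluded that removing them should release a great deal of energy. It expected the transition state to lie early. The forecaster judged the main cost to be a small reorganisation of the two partners. Some loss of amide-like stabilisation in the pyridone should come on top. The hydroxypyridine form should regain ring character and repay part of that loss. The forecaster concluded that these costs alone should fix the barrier.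

What should the transition state look like? The forecaster expected the two transfers to be unequal. It reasoned that O9 was by far the strongest base present and that the pyridone's N3-H3 bond was fairly acidic. It concluded that H3 should move first and should be largely transferred or nearly shared at the saddle point. The forecaster judged O2 a poor base until the ring had lost H3. H1 should therefore stay mainly on N1, in a short and strong contact with O2. That contact should remain clearly longer than the forming bond to H3.

What does the calculation give for the energy? The source of both energies and geometries is OrbMol v2, a neural network potential. Energies are gas-phase electronic energy, measured from the minimum at the start of the path; at the start of the path the molecules lie together as one complex. For the step as a whole, the calculation returns a -1.0 kcal/mol reaction energy from start to end of the path, where the products lie together as one complex. At this level, and from complex to complex, the step releases less energy than the forecaster expected. The reactants face a barrier that comes to 4.3 kcal/mol. The blind forecast of 3.0 kcal/mol for the barrier turned out 1.3 kcal/mol too low. The start is one located arrangement of the partners, in one conformer, which need not be the lowest.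

Where do the two bonds that break stand? They show N1-H1 of length 1.04 Å at the reactant end of the path and an N3-H3 distance of 1.05 Å at the reactant end. N1-H1 in the transition structure, 1.09 Å, is shorter than N3-H3, 1.36 Å.

How do the bond orders compare at the transition state? The Wiberg bond orders come from GFN2-xTB. The two bonds that break appear as N1-H1 with a bond order of 0.72 at the transition state and N3-H3 with a bond order of 0.34. The two that form appear as O9-H3 with a bond order of 0.52 and H1-O2 with a bond order of 0.17. Within the pyridone, the computation shows O2-C7 with a bond order of 1.40.

And the lengths of the two bonds that form? O9 and H3 come with O9-H3 of length 0.99 Å at the product end and an O9-H3 distance of 1.14 Å at the transition state. The guess of 1.15 Å for O9-H3 turned out 0.01 Å too long.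

The other pair, H1 and O2, comes with H1-O2 at 1.01 Å in the path's last minimum and an H1-O2 distance of 1.52 Å in the transition structure. The guess of 1.45 Å for H1-O2 ended up 0.07 Å too short. The potential imitates ωB97M-V in def2-TZVPD. A fit to DFT on similar steps lowered the energy of the saddle point by three tenths of a kcal/mol. The electronic energies contain no zero-point energy, while a hydrogen moves in this step. Not drawn is a hydrogen bond at all three points, from a hydrogen on nitrogen of the substrate to a carbonyl oxygen of the substrate.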